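When sulfur reaches the far end of the double bond, how much of the old carbon-oxygen link remains? The step as drawn is `CC(C)O[C:1](=[CH2:2])[CH2:5][O:9][S@@:7](C)=O>>CC(C)O[C:1]([CH2:2][S@:7](C)(=O)=[O:9])=[CH2:5]`. As drawn, from left to right, this step is a [2,3] rearrangement of an allyl sulfinate to an allyl sulfone.

The drawing settles which bonds are involved. C2-S7 forms, joining one methylene end to sulfur, and C5-O9 breaks, freeing the other methylene end from oxygen. Between the carbons, C1-C5 rises to a double bond and C2-C1 drops to a single bond. O9 stays on sulfur, and O9-S7 rises to a double bond. C1 carries the isopropoxy group throughout, and S7 carries a methyl group and an oxo oxygen. The reacting atoms C2, C1, C5, O9 and S7 make up a ring of five atoms at the transition state.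

Three questions remain open. Do these changes belong to one stage of the path? Which of the two bonds has come further at the saddle point? What happens to the charge on oxygen and sulfur on the way there?

On the first question, the path has a single stage. The saddle point has 2.59 Å for C2-S7 and 2.15 Å for C5-O9 at the transition state. The reference distances are a C5-O9 distance of 1.43 Å at the reactant end of the path and a C2-S7 distance of 1.84 Å at the product end of the path.

Bond orders give a second measure of progress. Bond orders are Wiberg bond orders in the IAO basis and charges are IAO charges, at B3LYP-D3(BJ)/def2-SVP. The saddle point has a bond order of 0.32 for C5-O9 at the transition state and a bond order of 0.19 for C2-S7. Between the carbons, the same structure has a bond order of 1.37 for C1-C5 and a bond order of 1.42 for C2-C1. In terms of progress, C5-O9 has made 66% of its change in bond order, while C2-S7 has made 26% of its change in bond order. Over the whole course of the step, along the path C2-S7 lags behind C5-O9. The calculation assigns a synchronicity of 0.56 at the transition state, and on average the two forming and breaking bonds stand at 46% of their change in bond order at the transition state. The transition state is central.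

Now the charges on the atoms of the oxygen-sulfur link. The calculation places -0.57 e on O9 at the reactant end of the path and -0.76 e on O9 at the transition state. For sulfur, it places 1.23 e on S7 at the reactant end of the path and 1.44 e on S7 at the transition state.

How high is the climb to this structure, and where does the step end? The setting, unless another is named: electronic energy, ωB97X-D/def2-TZVP//B3LYP-D3(BJ)/def2-SVP, the gas phase; a barrier is measured from the reactant at its lowest located minimum. The climb comes out as a 40.4 kcal/mol barrier above the reactant at its lowest located minimum, in electronic energy at ωB97X-D/def2-TZVP//B3LYP-D3(BJ)/def2-SVP in the gas phase. For the end of the step, the calculation gives a reaction energy between the reactant and the product, each at its lowest located minimum, in electronic energy at ωB97X-D/def2-TZVP//B3LYP-D3(BJ)/def2-SVP in the gas phase that comes to -14.7 kcal/mol.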